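How long is the one new bond at the top of the climb in this step? I write the step down: `COC(=O)C[C:5]([C-:1](C#N)[N+:8](C1CC1)=[CH2:4])=[O:3]>>COC(=O)C[C:5]1=[C:1](C#N)[N:8](C2CC2)[CH2:4][O:3]1`.

As drawn, from left to right, this step is a ring closure of an acyl azomethine ylide to a 4-oxazoline.

I start on the left. C1 is drawn with a minus sign and N8 with a plus. C1 carries the cyano group and is bonded to both N8 and C5. N8 holds the cyclopropyl ring and a double bond to C4, a methylene end with two hydrogens. C5 is a carbonyl carbon, double-bonded to O3. Its other neighbour is a methylene carbon that leads on to the methyl ester group.

Now the right side. O3 and C4 are joined, so a ring closes. The product holds a five-membered ring, and I walk round it atom by atom: O3, C5, C1, N8, C4. C4-O3 forms. I mark the other drawn changes next. C1-C5 rises to a double bond. N8-C4 drops to a single bond. C5-O3 drops to a single bond. The cyano group, the cyclopropyl ring and the ester chain stay attached where they were.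

That leaves me with three open questions. How far has C4-O3 come at the saddle point? Where do the other three bonds stand at that moment? Does O3 give up electron density to C4 on the way?

I take the geometry to begin with. The optimised saddle point shows C4-O3 at 1.98 Å at the transition state, against C4-O3 at 1.46 Å at the product end of the path. That settles my opening question.

Next I need a measure of bonding. The bond orders are of Wiberg's kind, in the IAO basis and the charges are IAO charges, at B3LYP-D3(BJ)/def2-SVP. The saddle point carries C4-O3 with a bond order of 0.40 at the transition state, beside C1-C5 with a bond order of 1.36. On the same structure I read N8-C4 with a bond order of 1.42 and C5-O3 with a bond order of 1.44. C4-O3 has made 39% of its change in bond order. This is an early transition state. The path has a single stage.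

On to the electrons. I follow the oxygen and find O3 with a charge of -0.47 e at the reactant end of the path, then O3 with a charge of -0.42 e at the transition state. I follow the methylene carbon and find C4 with a charge of -0.11 e at the reactant end of the path, then C4 with a charge of -0.01 e at the transition state.

Now I can ask how high the step is. What follows is electronic energy at ωB97M-V/def2-TZVP on geometries from B3LYP-D3(BJ)/def2-SVP in the gas phase, with each barrier counted from the reactant at its lowest located minimum, wherever nothing else is named. For this closure the calculation has a barrier that comes to 7.4 kcal/mol in electronic energy above the reactant at its lowest located minimum at ωB97M-V/def2-TZVP//B3LYP-D3(BJ)/def2-SVP in the gas phase.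

What happens when a continuum takes the place of the gas phase? At B3LYP-D3(BJ)/def2-SVP, in electronic energy, the SMD (solvation model based on density) continuum model of acetonitrile in place of the gas phase raises the barrier, counted from the reactant at its lowest located minimum, by 1.8 kcal/mol.

One question remains: where does the step end? I close the account with a -10.4 kcal/mol reaction energy in electronic energy between the reactant and the product, each at its lowest located minimum at ωB97M-V/def2-TZVP//B3LYP-D3(BJ)/def2-SVP in the gas phase.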